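The forecaster saw only the drawn structures, the list of bonds that change, the level and the medium; no energy, no length and no bond order of the calculation lay before it. The whole step reads `CC[N+:5](=[CH2:6])[O-:2].O=C(C(F)(F)F)[CH:8]=[CH2:7]>>CC[N:5]1[CH2:6][C@@H:8](C(=O)C(F)(F)F)[CH2:7][O:2]1`. Partner A is `[CH2:6]=[N+:5]([O-:2])CC`, which bears O2, N5 and C6, and partner B is `[CH2:7]=[CH:8]C(=O)C(F)(F)F`, which bears C7 and C8. In partner A the atoms O2, N5 and C6 stand in a row, with a formal negative charge on O2, a formal positive charge on N5 and an ethyl group on N5; C6 is a methylene end. In partner B the methylene end C7 is doubly bonded to C8, and C8 bears the trifluoromethyl ketone group. C6-C8 forms and O2-C7 forms, so a ring closes, and the product `CCN1C[C@@H](C(=O)C(F)(F)F)CO1` holds a ring of five atoms with nitrogen and oxygen side by side.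

The forecaster reasoned that the trifluoromethyl ketone pulls electron density out of the double bond. It reasoned that the two partners are well paired in polarity and that the small three-atom unit adds little cost, so it expected an easy climb. The forecaster argued that the reaction trades a pi bond and a weak bond of the three-atom unit for two sigma bonds and a ring, so the energy release should be large. From this the forecaster concluded that the transition state would lie early on the path, and that both new bonds would still be long there. The forecaster thought that O2 carries the nucleophilic character and that C7 is the site open to attack, so the oxygen-carbon contact should be the tighter of the two. It reasoned that negative charge gathering on C8 would spread into the carbonyl group, so the carbon-carbon contact should stay the more open one.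

The calculation locates a saddle point, endo and with the ketone carbonyl group s-cis to the C7-C8 double bond, in which the reacting atoms form a ring of five atoms, with a single imaginary frequency of 340i cm-1. At the carbon end of partner A the optimised structure has a C6-C8 distance of 2.45 Å at the transition state. The forecast of 2.32 Å for C6-C8 is 0.13 Å shorter than the calculated value and counts as a hit. At the oxygen end the same structure has an O2-C7 distance of 1.75 Å. For this second contact, the forecast of 2.08 Å for O2-C7 is 0.33 Å longer than the calculated value.

How far have the two bonds come at this point? For what comes next, by bond order is meant the Wiberg bond order in the IAO basis, by charge the IAO charge, at B3LYP-D3(BJ)/def2-SVP. In these terms C6-C8 stands at 22% of its change in bond order at the transition state, and O2-C7 stands at 58% of its change in bond order. Over both contacts, on average the two forming bonds stand at 40% of their change in bond order. On the place of the saddle point along the path, the blind forecast that the transition state would be early does not hold: this is a central transition state.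

There remains the height of the saddle point. As a convention, the level is ωB97M-V/def2-TZVP//B3LYP-D3(BJ)/def2-SVP in the gas phase and the energies are given in electronic energy, unless something else is named; a barrier is counted from the separated molecules. The ring closure itself comes with a reaction energy in electronic energy between the separate, relaxed molecules of the two sides at ωB97M-V/def2-TZVP//B3LYP-D3(BJ)/def2-SVP in the gas phase that comes to -32.4 kcal/mol. A split of the climb into its parts is at hand at the level of the geometry: the 11.4 kcal/mol of electronic energy to distort partner A, the 14.2 kcal/mol of electronic energy to distort partner B and the electronic interaction energy of -30.5 kcal/mol between them add up to the barrier of -4.9 kcal/mol in electronic energy above the separated molecules at B3LYP-D3(BJ)/def2-SVP in the gas phase. With the geometries kept and the method varied, the barrier in electronic energy above the separated molecules in the gas phase, always with the saddle point and the minima on both sides as optimised at B3LYP-D3(BJ)/def2-SVP, comes to -4.9 kcal/mol at B3LYP-D3(BJ)/def2-SVP, -3.1 kcal/mol at M06-2X/6-311+G(d,p), -5.7 kcal/mol at M06-2X/6-31G(d), -2.2 kcal/mol at PBE0-D3(BJ)/def2-TZVP and -0.4 kcal/mol at ωB97M-V/def2-TZVP. Set against the final entry of that series, the blind forecast of 10.0 kcal/mol for the barrier in electronic energy above the separated molecules at ωB97M-V/def2-TZVP//B3LYP-D3(BJ)/def2-SVP in the gas phase lies 10.4 kcal/mol over the calculated value.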